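How high is the barrier of the step below, and which number does the word barrier stand for?

In `c1cc([C:2]2=[CH:1][CH:4]=[CH:6][C@@H:9]2[SiH3:3])co1>>c1cc([C:2]2=[CH:9][C@@H:6]([SiH3:3])[CH:4]=[CH:1]2)co1`, Si3-C6 forms. In the same step Si3-C9 breaks. The five-membered carbon ring consists of C2, C1, C4, C6 and C9; the furan ring stands on C2, and the silyl group stands on C9, which is bonded to C6. Inside the ring, C9-C2 rises to a double bond, C4-C1 rises to a double bond, C6-C4 drops to a single bond and C1-C2 drops to a single bond. The step drawn here, read from left to right, is a [1,5]-sigmatropic shift of a silyl group around a cyclopentadiene ring.

Three questions are open. How high does the saddle point stand? How far does that height depend on the kind of energy quoted? From which minimum is it counted?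

Unless something else is named, barriers are counted from the reactant at its lowest located minimum and given in electronic energy, in the gas phase, at ωB97M-V/def2-TZVP//B3LYP-D3(BJ)/def2-SVP. For this saddle point the calculation gives a barrier that comes to 13.8 kcal/mol in electronic energy above the reactant at its lowest located minimum at ωB97M-V/def2-TZVP//B3LYP-D3(BJ)/def2-SVP in the gas phase. Next on the ladder of energies stands a barrier that comes to 13.4 kcal/mol in electronic energy with zero-point energy above the reactant at its lowest located minimum at ωB97M-V/def2-TZVP//B3LYP-D3(BJ)/def2-SVP in the gas phase. The rung above it carries a barrier that comes to 13.0 kcal/mol in enthalpy above the reactant at its lowest located minimum at ωB97M-V/def2-TZVP//B3LYP-D3(BJ)/def2-SVP in the gas phase. Seen as a shift, the barrier, counted from the reactant at its lowest located minimum, moves by 0.8 kcal/mol when enthalpy takes the place of electronic energy at B3LYP-D3(BJ)/def2-SVP in the gas phase: the two values count as about the same.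

Free energy is the next rung, where the calculation arrives at a barrier that comes to 13.5 kcal/mol in free energy (harmonic, 1 atm) above the reactant at its lowest located minimum at ωB97M-V/def2-TZVP//B3LYP-D3(BJ)/def2-SVP in the gas phase. The other standard state gives a barrier that comes to 13.5 kcal/mol in free energy (harmonic, 1 M) above the reactant at its lowest located minimum at ωB97M-V/def2-TZVP//B3LYP-D3(BJ)/def2-SVP in the gas phase. Seen as a shift once more, the barrier, counted from the reactant at its lowest located minimum, moves by 0.3 kcal/mol when free energy (harmonic, 1 atm) takes the place of electronic energy at B3LYP-D3(BJ)/def2-SVP in the gas phase: the two values count as about the same.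

The treatment of low modes after Grimme places the entropy of each vibration between that of a harmonic oscillator and that of a free rotor, closer to the rotor the softer the vibration, and leaves zero-point energy and enthalpy harmonic. This treatment brings a barrier that comes to 13.7 kcal/mol in free energy (low modes after Grimme, 1 atm) above the reactant at its lowest located minimum at ωB97M-V/def2-TZVP//B3LYP-D3(BJ)/def2-SVP in the gas phase. With the other standard state the saddle point has a barrier that comes to 13.7 kcal/mol in free energy (low modes after Grimme, 1 M) above the reactant at its lowest located minimum at ωB97M-V/def2-TZVP//B3LYP-D3(BJ)/def2-SVP in the gas phase.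

From where is the climb counted? Every number so far starts from one and the same zero. The path itself begins at a minimum of its own, and from there the step shows a barrier that comes to 12.9 kcal/mol in electronic energy above the minimum at the reactant end of the path at ωB97M-V/def2-TZVP//B3LYP-D3(BJ)/def2-SVP in the gas phase.

Where does the step lead? The step shows a 0.7 kcal/mol reaction energy in electronic energy between the minima at the two ends of the path at B3LYP-D3(BJ)/def2-SVP in the gas phase. The path closes with a 0.0 kcal/mol reaction energy in electronic energy between the minima at the two ends of the path at ωB97M-V/def2-TZVP//B3LYP-D3(BJ)/def2-SVP in the gas phase.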